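Two bonds are at stake in `CC(C)(C)/[CH:8]=[CH:5]/[CH2:4][SiH2:1]C>>CC(C)(C)[C@@H:8]([SiH2:1]C)[CH:5]=[CH2:4]`: Si1-C8 forms and Si1-C4 breaks, which carries the silicon from one end of a three-carbon chain to the other. The starting material is an open-chain silane in which Si1 carries one methyl group and two hydrogens, and its fourth bond runs to the methylene carbon C4. C4 is joined to C5, and C5 is double-bonded to C8, a carbon with one hydrogen and a tert-butyl group on it. C5 has a single hydrogen and no other substituent. As the silicon moves across, C4-C5 rises to a double bond and C5-C8 drops to a single bond. The product is an isomer of the starting material: C8 is now a saturated carbon bearing silicon, the tert-butyl group and one hydrogen, and C4 has become the methylene end of a new terminal alkene.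

The numbers of 51 reactions of our own computing, each, as drawn, a 1,3-silyl shift of an allylsilane, stand together on a card (a summary in numbers, counted over reactions of one class) of this reaction's class; without exception they start from an allylsilane with an (E) group at position 3 and one methyl group and two hydrogens on silicon. Measured from the minimum at the reactant end of the path, every barrier here is an electronic energy at ωB97M-V/def2-TZVP//B3LYP-D3(BJ)/def2-SVP in the gas phase. With 47.5 kcal/mol as their median, eight of ten of the card's barriers fall between 43.3 kcal/mol and 50.6 kcal/mol. With each member left out in turn, the median of the others misses its barrier by 2.5 kcal/mol on the mean and comes within two kcal/mol for 53% of them. For this reaction, left out of the count, the card says 47.4 kcal/mol. The barrier that the calculation finds for this reaction is 48.3 kcal/mol. The range of eight in ten of the card's barriers has this one inside it. Estimate and calculation lie 0.9 kcal/mol apart, the estimate too low; on the mean the card errs by 2.5 kcal/mol, so this miss is the smaller. At the saddle point, in eight of ten of the card's reactions Si1-C8 measures between 2.32 Å and 2.39 Å; the card's estimate is 2.36 Å, the calculated length 2.33 Å; in eight of ten of the card's reactions Si1-C4 measures between 2.34 Å and 2.46 Å; the card's estimate is 2.42 Å, the calculated length 2.32 Å.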